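`C[C@@:5]1(c2c(F)c(F)c(F)c(F)c2F)[CH:2]=[CH:4][O:9]1`

A: Look at C5. It carries a methyl group and a pentafluorophenyl ring, and it is bonded to O9 and C2, which places it in a four-membered ring. C2 and C4 each carry one hydrogen, and C4 closes the ring through O9.

B: Then write the step down.

A: `C[C@@:5]1(c2c(F)c(F)c(F)c(F)c2F)[CH:2]=[CH:4][O:9]1>>C/[C:5](c1c(F)c(F)c(F)c(F)c1F)=[CH:2]/[CH:4]=[O:9]`

B: What kind of step is that?

A: The step drawn here, read from left to right, is a four-electron ring opening of a 2H-oxete.

B: Which bonds change?

A: O9-C5 breaks, which opens the four-membered ring. O9-C4 rises to a double bond, and C2-C5 rises to a double bond. C4-C2 drops to a single bond. The right-hand side is an open-chain aldehyde, with the methyl group and the pentafluorophenyl ring still on C5.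

B: Where were the structures found?

A: The saddle point and the minima on both sides were optimised at B3LYP-D3(BJ)/def2-SVP.

B: How high is the barrier to this opening, and how far does the number differ from level to level? And what about the energy between the two sides?

A: Unless something else is named, an energy here is an electronic energy at B3LYP-D3(BJ)/def2-SVP in the gas phase, and a barrier is counted from the reactant at its lowest located minimum. For this opening the calculation finds a barrier of 23.9 kcal/mol in electronic energy above the reactant at its lowest located minimum at B3LYP-D3(BJ)/def2-SVP in the gas phase. Read from left to right, the step has a reaction energy in electronic energy between the separate, relaxed molecules of the two sides at B3LYP-D3(BJ)/def2-SVP in the gas phase that comes to -29.2 kcal/mol.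

B: Now change the functional and keep the basis set. What does a single point on those structures give?

A: That single point yields a barrier of 27.9 kcal/mol in electronic energy above the reactant at its lowest located minimum at PBE0-D3(BJ)/def2-SVP//B3LYP-D3(BJ)/def2-SVP in the gas phase. For the two sides it yields a reaction energy in electronic energy between the separate, relaxed molecules of the two sides at PBE0-D3(BJ)/def2-SVP//B3LYP-D3(BJ)/def2-SVP in the gas phase that comes to -24.8 kcal/mol. Set against B3LYP-D3(BJ)/def2-SVP, PBE0-D3(BJ)/def2-SVP//B3LYP-D3(BJ)/def2-SVP raises the barrier, counted from the reactant at its lowest located minimum, by 4.0 kcal/mol, both in electronic energy in the gas phase.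

B: Now keep that functional and change the basis set. What comes out at PBE0-D3(BJ)/def2-TZVP?

A: Here the opening has a barrier of 26.3 kcal/mol in electronic energy above the reactant at its lowest located minimum at PBE0-D3(BJ)/def2-TZVP//B3LYP-D3(BJ)/def2-SVP in the gas phase. The step as drawn has a reaction energy in electronic energy between the separate, relaxed molecules of the two sides at PBE0-D3(BJ)/def2-TZVP//B3LYP-D3(BJ)/def2-SVP in the gas phase that comes to -25.8 kcal/mol. Set against B3LYP-D3(BJ)/def2-SVP, PBE0-D3(BJ)/def2-TZVP//B3LYP-D3(BJ)/def2-SVP raises the barrier, counted from the reactant at its lowest located minimum, by 2.5 kcal/mol, both in electronic energy in the gas phase.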